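The forecaster pictured one coupled motion on first seeing the two structures. The step as drawn: `Fc1ccccc1[CH2:3][OH:6].COC[N:5]=[CH2:8]>>Fc1ccccc1[CH:3]=[O:6].COC[NH:5][CH3:8]`. As drawn, from left to right, this step is an uncatalysed transfer of two hydrogens from an alcohol to an imine. To keep the names straight, partner A is `[OH:6][CH2:3]c1ccccc1F`, which bears C3, H6, O6 and H3, and partner B is `[CH2:8]=[N:5]COC`, which bears N5 and C8.

Reading the drawing: in partner A, C3 carries O6, H3 and the fluorinated ring, and O6 carries H6. In partner B, N5 is doubly bonded to C8, a methylene end, and N5 also carries the methoxymethyl group. Two bonds form, H3-C8 and H6-N5, and two break, H3-C3 and O6-H6. C3-O6 rises to a double bond and C8-N5 drops to a single bond.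

Now the forecaster's route to a barrier. The forecaster reasoned that no charge would ever separate. It reasoned that the cost would lie in coupling the hydride motion to the proton motion. The forecaster argued that a strong carbon-hydrogen bond would have to break partway. It judged that the ring fluorine should slightly weaken C3 as a hydride source. The forecaster assumed that the ring should still give some stabilization to the developing carbonyl. It argued that the alkoxymethyl group should make N5 somewhat less basic and that this should nudge the barrier up. The forecaster inferred one estimate for the barrier from these points.

Then the shape of the saddle point. The forecaster reasoned that reducing the carbon-nitrogen double bond and forming the carbon-oxygen double bond should roughly balance. It concluded that the transition state should sit near the middle of the path. The forecaster expected H6-N5 to be moderately stretched. It guessed the same length for H3-C3.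

Note to self before any energy: unless the sentence names something else, read every energy as electronic energy with zero-point energy at ωB97M-V/def2-TZVP on geometries from B3LYP-D3(BJ)/def2-SVP in the gas phase and every barrier as measured from the complex of the two partners.

Start with the price of getting the partners into their saddle-point shapes. The electronic distortion energy of partner A at B3LYP-D3(BJ)/def2-SVP in the gas phase, 51.2 kcal/mol, is larger than that of partner B, 9.3 kcal/mol. For the frontier orbitals of the pair, the gap from the HOMO of partner A to the LUMO of partner B at B3LYP-D3(BJ)/def2-SVP, 6.6 eV, and the gap from the HOMO of partner B to the LUMO of partner A at B3LYP-D3(BJ)/def2-SVP, 6.5 eV, are about the same. Then the height itself, level by level: on the geometries optimised at B3LYP-D3(BJ)/def2-SVP, the saddle point's and those of the minima on both sides, the barrier in electronic energy with zero-point energy above the complex of the two partners in the gas phase comes to 24.7 kcal/mol at B3LYP-D3(BJ)/def2-SVP, 25.9 kcal/mol at B3LYP/6-31G(d), 27.3 kcal/mol at B3LYP-D3(BJ)/def2-TZVP, 30.8 kcal/mol at ωB97X-D/def2-TZVP and 32.3 kcal/mol at ωB97M-V/def2-TZVP. The blind forecast of 28.0 kcal/mol for the barrier in electronic energy with zero-point energy above the complex of the two partners at ωB97M-V/def2-TZVP//B3LYP-D3(BJ)/def2-SVP in the gas phase came out 4.3 kcal/mol too low. Across the whole step the calculation has a reaction energy that comes to -8.4 kcal/mol between the minima at the two ends of the path, in electronic energy with zero-point energy at ωB97M-V/def2-TZVP//B3LYP-D3(BJ)/def2-SVP in the gas phase. At this level and between these minima, the step runs further downhill than the rough balance the forecaster expected.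

On to the geometry, nitrogen side. The optimised saddle point has H6-N5 at 1.19 Å at the transition state, and the path ends with H6-N5 at 1.02 Å at the product end of the path; here I stop for the verdict. The blind forecast of 1.35 Å for H6-N5 at the transition state came out 0.16 Å too long.

Now the carbon that gives up H3. The path opens with H3-C3 at 1.11 Å at the reactant end of the path, and the saddle point has H3-C3 at 1.28 Å at the transition state. The forecast of 1.35 Å for H3-C3 came out 0.07 Å too long, which counts as a hit.

The two remaining bonds deserve a line each. The hydroxyl bond opens with O6-H6 at 0.98 Å at the reactant end of the path and stands at O6-H6 at 1.29 Å at the transition state. The new bond to C8 has H3-C8 at 1.50 Å, and the path ends with H3-C8 at 1.11 Å at the product end of the path.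

Lengths alone leave the question of how far each bond has come. For that, by bond order is meant the Wiberg bond order in the IAO basis, by charge the IAO charge, at B3LYP-D3(BJ)/def2-SVP. On the alcohol carbon the calculation has C3 with a charge of -0.03 e at the reactant end of the path, and then C3 with a charge of 0.08 e at the transition state. Comparing the two new bonds, the bond order of H3-C8 at the transition state, 0.34, is smaller than that of H6-N5, 0.54. Comparing the two old ones, the bond order of H3-C3 at the transition state, 0.57, is larger than that of O6-H6, 0.35. In terms of progress, H3-C8 stands at 36% of its change in bond order at the transition state, and H6-N5 stands at 56% of its change in bond order. H3-C3 stands at 39% of its change in bond order, and O6-H6 stands at 56% of its change in bond order. Along the path the bonds change in one stage. On average the four forming and breaking bonds stand at 47% of their change in bond order at the transition state. The blind forecast that the transition state would be central holds: this is a central transition state.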